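`C[C:9](=[CH2:6])[C-:4](c1ccccc1F)[N+:8](C)=[CH2:7]>>C[C:9]1=[C:4](c2ccccc2F)[N:8](C)[CH2:7][CH2:6]1`

`CCC[C-:4]([C:9](C)=[CH2:6])[N+:8](C)=[CH2:7]>>CCC[C:4]1=[C:9](C)[CH2:6][CH2:7][N:8]1C`

Read from left to right, both reactions drawn here are of one class: each is a 1,5-electrocyclisation of a C-vinyl azomethine ylide.

The single change between the two structures is the group on C4: the 2-fluorophenyl member carries a benzene ring there, bound through a ring carbon, with fluorine on the neighbouring ring carbon, and the propyl member carries a straight three-carbon chain. Each reactant is an open-chain ylide. C4 bears the formal negative charge and is bonded to N8, which bears the formal positive charge, a methyl group and a double bond to the methylene carbon C7. C4 is also bonded to C9, which bears a methyl group and a double bond to the methylene carbon C6. The reacting chain runs C6, C9, C4, N8, C7. In both members C7-C6 forms, and that new bond closes a five-membered ring. No bond breaks outright. N8-C7 drops to a single bond, C9-C6 drops to a single bond, and C4-C9 rises to a double bond. The changed group sits on the middle atom of the chain, next to C9 and N8, and on neither end of the new bond. Each product is a neutral ring of N8, C4, C9, C6 and C7, with the methyl groups on N8 and C9 and the varied group on C4.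

Either member's barrier starts from the reactant at its lowest located minimum; the geometries come from B3LYP-D3(BJ)/def2-SVP for both kinds of energy, the harmonic frequencies from the same level; all barriers here come from one level, B3LYP-D3(BJ)/def2-SVP, in the gas phase; at 1.0 kcal/mol or less a gap counts as too close to call; a zero-point-corrected energy holds the electronic energy and the zero-point energy of the harmonic vibrations.

In electronic energy the calculation gives 10.5 kcal/mol for the 2-fluorophenyl member and 8.8 kcal/mol for the propyl member; the propyl member's is the lower by 1.7 kcal/mol.

In the zero-point-corrected energy one finds a barrier of 10.3 kcal/mol for the 2-fluorophenyl member and of 8.6 kcal/mol for the propyl member; the gap is 1.7 kcal/mol, and the lower barrier is the propyl member's.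

The barriers move by -0.2 kcal/mol for the 2-fluorophenyl member and by -0.2 kcal/mol for the propyl member between electronic energy and the zero-point-corrected energy; the gap, the propyl member's barrier less the 2-fluorophenyl member's, stays at -1.7 kcal/mol: unchanged to the tenth.

Across 141 counted pairs of 99 reactions in this class, barriers move by 0.2 kcal/mol in the median, gaps by 0.1 kcal/mol, each taken without its sign; in eight of ten pairs the gap moves by 0.3 kcal/mol at most; where the gap is called in electronic energy, in 72 pairs, the order holds in the zero-point-corrected energy in 71, turns in none and is too close to call in 1; this pair is one of those counted.

If a further pair of this class is in question, the gap in electronic energy carries over to the zero-point-corrected energy as it is, within 0.3 kcal/mol in eight cases of ten; a single barrier is another matter: its median move, 0.2 kcal/mol, is at least twice the gap's, 0.1 kcal/mol; none of these numbers says how accurate the harmonic treatment is.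

Here the gap moves by 0.0 kcal/mol, which is within the allowance of 0.3 kcal/mol; the order of the two holds, with the propyl member the lower in electronic energy as in the zero-point-corrected energy.

How often such an estimate holds was counted on some computed cases of the class; for further cases it may hold less often.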